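The ring of atoms in which the bonds change belongs to this reaction: `O[CH2:7][CH3:1].N/[N:5]=[CH:6]\N>>O[CH:7]=[CH2:1].N[NH:5][CH2:6]N`. In this step, as in every member of its class, a carbon-hydrogen bond forms, a hydrogen-nitrogen bond forms, two carbon-hydrogen bonds break, a carbon-carbon single bond becomes a double bond and a carbon-nitrogen double bond becomes a single bond; the members are steps that start from two molecules, all from a public data set and recomputed here. The sorting looks at the changing bonds and at which of them share an atom, at nothing beyond in the molecules; the members hold up to 9 non-hydrogen atoms.

Which atoms make up that ring? At the saddle point the reacting atoms form a ring of six atoms, running C7, H7, C6, N5, H1, C1 and back to C7.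

What are the two molecules? One, `[CH3:1][CH2:7]O`, is ethanol: C7 carries the hydroxyl group, H7 and one other hydrogen, and it is joined to the methyl carbon C1, which carries H1. The other, `N/[CH:6]=[N:5]\N`, is an open chain: C6 carries an amino group and a hydrogen, a double bond joins it to N5, and N5 carries a second amino group.

Which bonds change? Each molecule gives up or takes up two hydrogens. C7-H7 breaks and H7-C6 forms. C1-H1 breaks and H1-N5 forms. C7-C1 rises to a double bond, and C6-N5 drops to a single bond.

What is new in the products? In `[CH2:1]=[CH:7]O`, an enol, the new double bond joins C7 to a methylene end. In `N[CH2:6][NH:5]N`, C6 now bears the former H7 and N5 now bears the former H1.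

Both barriers count from the separated molecules, at B3LYP-D3(BJ)/def2-SVP in the gas phase, with geometries and harmonic frequencies of that level; in this class two molecules meet at the saddle point. At absolute zero the vibrations still hold energy, the zero-point energy; its change up to the saddle point corrects the electronic barrier. This step's barrier is 57.3 kcal/mol in electronic energy and 54.3 kcal/mol with zero-point energy: a correction of -3.0 kcal/mol. Four in five of 43 counted steps of the class show a correction from -3.8 kcal/mol to -2.5 kcal/mol, median -3.1 kcal/mol; this step's correction lies inside that range. A margin of 0.7 kcal/mol around the electronic barrier less 3.1 kcal/mol took in at least four in five of these steps: keep it for a further step. Tried on this step: 57.3 kcal/mol with 3.1 kcal/mol taken off comes to 54.2 kcal/mol; the calculation gives 54.3 kcal/mol: 0.1 kcal/mol off, inside the margin. On the same geometries the more reliable ωB97M-V/def2-TZVP gives this step an electronic barrier of 68.4 kcal/mol.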